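In `C[N-:8][N+:1]#[C:4]C(F)(F)F.COC(=O)[CH:6]=[CH2:7]>>COC(=O)[C@H:6]1[N:8](C)[N:1]=[C:4](C(F)(F)F)[CH2:7]1`, the bonds to be made are C4-C7 and N8-C6, and no bond breaks outright. The step drawn here, read from left to right, is a 1,3-dipolar cycloaddition of a nitrile imine to an alkene. The nitrile imine `C[N-:8][N+:1]#[C:4]C(F)(F)F` has three reacting atoms in a row, N8, N1 and C4. As drawn, N8 carries a methyl group and the formal negative charge, N1 carries the formal positive charge, and C4 carries a trifluoromethyl group. A single bond joins N8 to N1, and a triple bond joins N1 to C4. The alkene `COC(=O)[CH:6]=[CH2:7]` has two reacting carbons joined by a double bond: C7 is a methylene end with two hydrogens, and C6 bears one hydrogen and a methyl ester group. Neither reactant contains a ring as drawn. The labels pair the ends of the two molecules: C4, the carbon end of the nitrile imine, takes the methylene end C7 as its new bonding partner, and N8, the nitrogen end, takes C6, the carbon that bears the ester group. Beside the two new bonds, C4-N1 drops to a double bond and C7-C6 drops to a single bond. In the transition state the ester carbonyl group is s-trans to the reacting C7-C6 double bond, and at the saddle point the reacting atoms N8, N1, C4, C7 and C6 form a ring of five atoms. The product `COC(=O)[C@@H:6]1[CH2:7][C:4](C(F)(F)F)=[N:1][N:8]1C` is new in its five-membered ring of two adjacent nitrogens and three carbons: N8 now bears C6 beside its methyl group, C4 now bears C7 beside its trifluoromethyl group, the formal charges on N8 and N1 are gone, and C6 is drawn as a stereocentre of defined configuration. On geometries from B3LYP-D3(BJ)/def2-SVP throughout: electronic energies in the gas phase, with barriers from the complex of the two partners. The barriers here count from the complex to which the two molecules first bind: at B3LYP-D3(BJ)/def2-SVP it lies 7.2 kcal/mol below them, and from them the barrier would read -2.5 kcal/mol, a negative number. One caution: in a basis of this size each partner borrows the other's basis functions once the two are close, which lowers the complex and the transition state by a few kcal/mol against the separated molecules (basis-set superposition). +1.2 kcal/mol: by so much this step's barrier moves from B3LYP-D3(BJ)/def2-SVP, 4.7 kcal/mol, to B3LYP-D3(BJ)/def2-TZVP, 5.9 kcal/mol. The class's own record, 285 steps computed alike: a median move of +0.7 kcal/mol, eight of ten from +0.1 kcal/mol to +1.5 kcal/mol: this step lies inside that span. A next step of this class computed alike: its barrier at B3LYP-D3(BJ)/def2-SVP plus the class's median, give or take 0.8 kcal/mol, is what to expect at B3LYP-D3(BJ)/def2-TZVP: it held in eight of ten or more of these steps. For this step too the sum came within the allowance: 5.4 kcal/mol, 0.5 kcal/mol from its barrier at B3LYP-D3(BJ)/def2-TZVP; taken as it is, the barrier at B3LYP-D3(BJ)/def2-SVP misses that at B3LYP-D3(BJ)/def2-TZVP by 1.2 kcal/mol; this step is one of the 285 steps counted.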